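`C[C:7]#[N+:4][N-:1][C:9](c1ccncc1)=[CH2:3]`

Look at the left-hand structure with me. What sits on the reacting atoms? C7 carries a methyl group and is tied by a triple bond to N4, which bears a formal plus charge. N4 is joined to N1, which bears a formal minus charge. N1 in turn is bonded to C9, and C9 holds a pyridine ring and a double bond to the methylene end C3. So the chain runs C7, N4, N1, C9, C3, with a charged pair of nitrogens in its middle and a carbon at each end. Here is the reaction as drawn: `C[C:7]#[N+:4][N-:1][C:9](c1ccncc1)=[CH2:3]>>C[C:7]1=[N:4][N:1]=[C:9](c2ccncc2)[CH2:3]1`.

What changes? C7-C3 forms, and that closes the chain on itself. C9-C3 drops to a single bond, N1-C9 rises to a double bond, and C7-N4 is drawn triple on the left and double on the right. The product holds a five-membered ring with two nitrogens side by side, and it carries no formal charges. As drawn, from left to right, this step is a 1,5-electrocyclisation of an N-vinyl nitrile imine.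

Now three questions for you. How high is the climb to the saddle point? From which point do you count it? And how does the number move when you change the method or the surroundings? One saddle point can carry several numbers, so keep your eye on what each one is counted from.

One convention comes in here: energies are given in electronic energy at ωB97M-V/def2-TZVP//B3LYP-D3(BJ)/def2-SVP in the gas phase, unless something else is named, and a barrier is counted from the reactant at its lowest located minimum. How high, then? The calculation finds a 14.8 kcal/mol barrier in electronic energy above the reactant at its lowest located minimum at ωB97M-V/def2-TZVP//B3LYP-D3(BJ)/def2-SVP in the gas phase. From where else can you count? The minimum at the reactant end of the path is a starting point of its own, and from it you read a 14.8 kcal/mol barrier in electronic energy above the minimum at the reactant end of the path at ωB97M-V/def2-TZVP//B3LYP-D3(BJ)/def2-SVP in the gas phase.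

Next, the method. What happens if you keep the structures and change the level of theory? Keeping the structures of the saddle point and of the minima on both sides as B3LYP-D3(BJ)/def2-SVP gave them, the barrier in electronic energy above the reactant at its lowest located minimum in the gas phase is 17.8 kcal/mol at B3LYP-D3(BJ)/def2-SVP, 16.5 kcal/mol at B3LYP/6-31G(d), 16.5 kcal/mol at B3LYP-D3(BJ)/def2-TZVP, 17.7 kcal/mol at M06-2X/6-311+G(d,p) and 14.8 kcal/mol at ωB97M-V/def2-TZVP. How far does each one move from the level that made the geometries? In electronic energy in the gas phase, the change from B3LYP-D3(BJ)/def2-SVP to B3LYP/6-31G(d)//B3LYP-D3(BJ)/def2-SVP lowers the barrier, counted from the reactant at its lowest located minimum, by 1.3 kcal/mol. Likewise, in electronic energy in the gas phase, the change from B3LYP-D3(BJ)/def2-SVP to B3LYP-D3(BJ)/def2-TZVP//B3LYP-D3(BJ)/def2-SVP lowers the barrier, counted from the reactant at its lowest located minimum, by 1.3 kcal/mol. Next, in electronic energy in the gas phase, the change from B3LYP-D3(BJ)/def2-SVP to M06-2X/6-311+G(d,p)//B3LYP-D3(BJ)/def2-SVP moves the barrier, counted from the reactant at its lowest located minimum, by 0.1 kcal/mol, which counts as about the same.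

Last, the surroundings. What does a continuum solvent do to the barrier? Going from the gas phase to a conductor-like polarizable continuum model of acetonitrile at B3LYP-D3(BJ)/def2-SVP, in electronic energy, moves the barrier, counted from the reactant at its lowest located minimum, by 0.1 kcal/mol, which counts as about the same, and going from the gas phase to the SMD (solvation model based on density) continuum model of acetonitrile at B3LYP-D3(BJ)/def2-SVP, in electronic energy, moves the barrier, counted from the reactant at its lowest located minimum, by 0.0 kcal/mol, which counts as about the same. For the second solvent, going from the gas phase to a conductor-like polarizable continuum model of toluene at B3LYP-D3(BJ)/def2-SVP, in electronic energy, moves the barrier, counted from the reactant at its lowest located minimum, by 0.0 kcal/mol, which counts as about the same, and going from the gas phase to the SMD (solvation model based on density) continuum model of toluene at B3LYP-D3(BJ)/def2-SVP, in electronic energy, moves the barrier, counted from the reactant at its lowest located minimum, by 0.5 kcal/mol, which counts as about the same.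

Where does the step lead? The path shows a reaction energy in electronic energy between the minima at the two ends of the path at ωB97M-V/def2-TZVP//B3LYP-D3(BJ)/def2-SVP in the gas phase that comes to -50.8 kcal/mol. The calculation also shows a reaction energy in electronic energy between the minima at the two ends of the path at B3LYP-D3(BJ)/def2-SVP in the gas phase that comes to -40.4 kcal/mol.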